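The forecaster saw this and nothing else: `Fc1cccc(/[CH:4]=[S+:8]/[O-:2])c1.CS[CH:5]=[CH2:6]>>CS[C@H:5]1[O:2][S:8][C@H:4](c2cccc(F)c2)[CH2:6]1`. The forecaster thought of C4 and O2 as the two ends of a three-atom dipole. The step drawn here, read from left to right, is a 1,3-dipolar cycloaddition of a sulfine (a thiocarbonyl oxide) to an alkene. Partner A is `[O-:2]/[S+:8]=[CH:4]/c1cccc(F)c1`, which bears O2, C4 and S8, and partner B is `[CH2:6]=[CH:5]SC`, which bears C5 and C6.

I read the drawing before anything else. C4 carries the meta-fluorophenyl group and a double bond to S8. S8 has a formal positive charge, and O2 has a formal negative one. C5 carries the methylthio group, and C6 is the methylene end of the alkene. Two bonds form: C4-C6 and O2-C5. C4-S8 drops to a single bond. C6-C5 drops to a single bond as well. The product ring has five atoms: C5, O2, S8, C4 and C6. That settles the bookkeeping.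

Now I follow the forecaster's line, one step at a time. The forecaster reasoned that the methylthio group on C5 would make C6 the nucleophilic end. The forecaster expected the adjacent sulfur to absorb positive character at C5. The forecaster judged C4 to be the electrophilic end of the dipole. The forecaster thought O2 a poor nucleophile on a cationic sulfur. It concluded that C4-C6 should be the dominant interaction. The forecaster expected O2-C5 to lag and to stay clearly longer at the transition state.

The height of the barrier comes next in that line. The forecaster thought sulfines moderately reactive dipoles. It thought the alkene a good partner. The forecaster reasoned that bringing two molecules together would add an entropic cost to the free energy. The forecaster guessed a barrier from those thoughts.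

One question is left, the look of the transition state. The forecaster reasoned that both forming bonds would still be fairly long there. It thought the ring would still be short of its product geometry. It concluded that the transition state should be central.

That ends the forecast, and I turn to the calculation. The path has a single stage. The saddle point carries a single imaginary frequency of 411i cm-1.

I take the carbon-carbon contact now. The optimised structure has C4-C6 at 2.05 Å at the transition state. The forecast of 2.15 Å for C4-C6 was 0.10 Å too long, which counts as a hit.

On to the oxygen end of the dipole. The same structure has O2-C5 at 2.41 Å. The forecast of 2.55 Å for O2-C5 was 0.14 Å too long, which counts as a hit.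

For scale, I look at the finished ring, which has C4-C6 at 1.54 Å at the product end of the path and O2-C5 at 1.41 Å.

How high is the climb? Unless something else is named, an energy here is a free energy (low modes after Grimme, 1 M) at ωB97M-V/def2-TZVP on geometries from B3LYP-D3(BJ)/def2-SVP in the gas phase, and a barrier is counted from the separated molecules. I keep that convention from here on. The calculation gives a barrier in free energy (low modes after Grimme, 1 M) above the separated molecules at ωB97M-V/def2-TZVP//B3LYP-D3(BJ)/def2-SVP in the gas phase that comes to 25.8 kcal/mol. The blind forecast of 26.0 kcal/mol for the barrier in free energy (low modes after Grimme, 1 M) above the separated molecules at ωB97M-V/def2-TZVP//B3LYP-D3(BJ)/def2-SVP in the gas phase was 0.2 kcal/mol too high, which counts as a hit.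

For the whole step, the computed balance is a -20.4 kcal/mol reaction energy in free energy (low modes after Grimme, 1 M) between the separate, relaxed molecules of the two sides at ωB97M-V/def2-TZVP//B3LYP-D3(BJ)/def2-SVP in the gas phase.

I move to the frontier orbitals. Partner A has the HOMO of partner A at -6.4 eV at B3LYP-D3(BJ)/def2-SVP and the LUMO of partner A at -2.8 eV at B3LYP-D3(BJ)/def2-SVP. Partner B has the HOMO of partner B at -5.8 eV at B3LYP-D3(BJ)/def2-SVP and the LUMO of partner B at 0.1 eV at B3LYP-D3(BJ)/def2-SVP. Which pairing sits closer? The gap from the HOMO of partner A to the LUMO of partner B at B3LYP-D3(BJ)/def2-SVP, 6.5 eV, is larger than the gap from the HOMO of partner B to the LUMO of partner A at B3LYP-D3(BJ)/def2-SVP, 3.0 eV.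

Now the electrons at the saddle point. Charges are IAO charges and bond orders are Wiberg bond orders in the IAO basis, at B3LYP-D3(BJ)/def2-SVP. Partner B has given up 0.20 e of charge at the transition state, and partner A has taken up 0.20 e of charge at the transition state.

How far have the bonds come? The transition state has a bond order of 0.48 for C4-C6 at the transition state and a bond order of 0.23 for O2-C5. C4-C6 has made 48% of its change in bond order, and O2-C5 has made 22% of its change in bond order. On average the two forming bonds stand at 35% of their change in bond order. The motion across the saddle point tells its own part: of the stretching of the two forming bonds in the imaginary mode, C4-C6 makes up 85%.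

The bonds of the two partners come last on my list. The same structure has a bond order of 1.21 for C4-S8 at the transition state, a bond order of 1.45 for C6-C5 and a bond order of 1.13 for O2-S8.

Where does all this put the transition state on the path? The blind forecast that the transition state would be central does not hold: this is an early transition state. The transition state computed for this step is the exo one.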